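Student: If I see only the two drawn molecules, how high a barrier and what kind of transition state can I work out for this ring closure, and how does that stand against the calculation?

Begin with what the forecaster could see, and what was hidden from it. It had the drawn structures, the list of bonds that change, and the question; no calculated value was in front of it. To name the molecules: partner A is `CC[C:5](C)=[N+:8]=[N-:4]`, which bears N4, C5 and N8, and partner B is `C[C:2]#[C:7]C(F)(F)F`, which bears C2 and C7. The whole reaction, with its labels, is `CC[C:5](C)=[N+:8]=[N-:4].C[C:2]#[C:7]C(F)(F)F>>CC[C@@:5]1(C)[N:8]=[N:4][C:7](C(F)(F)F)=[C:2]1C`.

Read the drawing before anything else. In partner A, C5 carries an ethyl group and a methyl group and is joined to N8, which is joined to the terminal N4. In partner B, C2 carries a methyl group and C7 carries the trifluoromethyl group, and a triple bond links the two carbons. C5-C2 forms and N4-C7 forms, so a ring closes through C5, N8, N4, C7 and C2. In the drawn product C5 has four carbon or nitrogen neighbours and no hydrogen, C5-N8 drops to a single bond, and C2-C7 drops to a double bond.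

Now the forecast. The forecaster reasoned that the two alkyl groups on C5 would push up the filled frontier orbital of partner A and make C5 its nucleophilic end. It reasoned that the trifluoromethyl group on C7 would pull electron density away and polarise the triple bond, so that C2 should be the electrophilic carbon. From this the forecaster concluded that C5 would reach for C2 ahead of the other contact, and that N4-C7 should be clearly the longer of the two distances at the saddle point. For the barrier, the forecaster argued that the pairing of the two partners should help. It thought that building a fully substituted C5 next to a methyl-bearing carbon would cost something, and that bending a linear alkyne would cost something too. It expected that counting from the complex of the two molecules would add to the climb as well. With both new bonds still long and the alkyne little bent, the forecaster pictured an early transition state.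

Then to the calculation, starting with the geometry, where the reacting atoms form a ring of five atoms at the saddle point. As to the course of the path, the path has a single stage. The optimised saddle point has C5-C2 at 2.34 Å at the transition state. On that carbon-carbon distance, the forecast of 2.25 Å for C5-C2 was 0.09 Å too short, which counts as a hit. The other contact, between nitrogen and carbon, appears as N4-C7 at 2.30 Å. The forecast of 2.65 Å for N4-C7 was 0.35 Å too long.

Distances say where the atoms stand; how much bonding is there is a separate question and needs a definition: by bond order is meant the Wiberg bond order in the IAO basis, by charge the IAO charge, at B3LYP-D3(BJ)/def2-SVP. For the two new bonds, the bond order of C5-C2 at the transition state, 0.26, and that of N4-C7, 0.23, are about the same. Measured against the whole change, on average the two forming bonds stand at 24% of their change in bond order at the transition state. Regarding the position of the saddle point on the path, the blind forecast that the transition state would be early holds: the saddle point is early.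

What remains is the height of the climb, and an energy means something only once its convention is fixed: barriers are counted from the complex of the two partners; unless something else is named they are given in electronic energy, in the gas phase, at ωB97M-V/def2-TZVP//B3LYP-D3(BJ)/def2-SVP. Across the functionals and basis sets that were tried, on the geometries optimised at B3LYP-D3(BJ)/def2-SVP, the saddle point's and those of the minima on both sides, the barrier in electronic energy above the complex of the two partners in the gas phase comes to 12.6 kcal/mol at B3LYP-D3(BJ)/def2-SVP, 11.8 kcal/mol at B3LYP-D3(BJ)/6-31G(d), 12.4 kcal/mol at B3LYP-D3(BJ)/def2-TZVP, 14.9 kcal/mol at ωB97X-D/def2-TZVP and 12.9 kcal/mol at ωB97M-V/def2-TZVP. For the height, then, the blind forecast of 13.0 kcal/mol for the barrier in electronic energy above the complex of the two partners at ωB97M-V/def2-TZVP//B3LYP-D3(BJ)/def2-SVP in the gas phase was 0.1 kcal/mol too high, which counts as a hit.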